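`[F:2][C:8][F:5].CC(C)(c1ccoc1)[C:4]#[CH:1]`

Two fluorine atoms sit on C8, the divalent carbon of the carbene, and the alkyne ends in C1, which bears one hydrogen, while its other carbon, C4, is attached to a carbon carrying two methyl groups and a furan ring: `[F:2][C:8][F:5].CC(C)(c1ccoc1)[C:4]#[CH:1]>>CC(C)(c1ccoc1)[C:4]1=[CH:1][C@:8]1([F:2])[F:5]`. As drawn, from left to right, this step is an addition of a singlet carbene to an alkyne (a cyclopropene forms). The carbene `[F:2][C:8][F:5]` is difluorocarbene, in which C8 has bonds to F2 and F5 and to no other atom. In the terminal alkyne `[CH:1]#[C:4]C(C)(C)c1ccoc1`, C1 and C4 are joined by a triple bond. The carbon attached to C4 bears no hydrogen, and the furan ring is joined to it through a ring carbon that has no bond to the oxygen. Two bonds form in this step, C8-C1 and C8-C4, and both start from the carbene carbon. The product `CC(C)([C:4]1=[CH:1][C:8]1([F:2])[F:5])c1ccoc1` contains a three-membered carbocycle made up of C1, C4 and C8. There, C1 and C4 are joined by a double bond, and C8 has four single bonds, to C1, C4, F2 and F5. The barriers told here are electronic energies, all at B3LYP-D3(BJ)/def2-SVP; a solvent model enters by single points alone, on the geometries optimised in the gas phase; each barrier stands above the separated molecules. In a conductor-like polarizable continuum model of acetonitrile this step's barrier is 7.0 kcal/mol; in the SMD (solvation model based on density) continuum model of acetonitrile it is 4.8 kcal/mol, and the shift is -2.2 kcal/mol. Taking the 95 counted steps of the class together, eight of ten shifts lie from -2.2 kcal/mol to -1.3 kcal/mol, around a median of -1.9 kcal/mol; this step is one of the counted; it lies at the lower edge of that span. If a further step of this class is in question, the class's rule gives that step's barrier in the SMD model of acetonitrile as the one in the conductor-like model of acetonitrile less 1.9 kcal/mol; the margin on that is 0.6 kcal/mol, the span's greatest distance from the median; no error of a continuum model is in that margin, only the spread of the shift. Taking this step as the case, 7.0 kcal/mol less 1.9 kcal/mol is 5.1 kcal/mol, and the calculation in the SMD model of acetonitrile has 4.8 kcal/mol, so that 0.3 kcal/mol lies between the two, inside the margin; the barrier in the conductor-like model of acetonitrile, left as it is, lies 2.2 kcal/mol from the value computed in the SMD model of acetonitrile.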